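`CCOC(=O)/[CH:9]=[CH:8]/[O:1][CH2:4][C:5]#[CH:7]>>CCOC(=O)[C@H:9]([CH:7]=[C:5]=[CH2:4])[CH:8]=[O:1]`

`CC(=O)O/[CH:9]=[CH:8]/[O:1][CH2:4][C:5]#[CH:7]>>CC(=O)O[C@H:9]([CH:7]=[C:5]=[CH2:4])[CH:8]=[O:1]`

One class holds both reactions shown: taken from left to right as drawn, either one is a propargyl Claisen-type [3,3]-sigmatropic rearrangement to an allene.

Both reactions start from the same labelled framework: on the left-hand side, a propargyl unit with its methylene carbon C4, its inner alkyne carbon C5 and its terminal alkyne carbon C7 is joined through O1 to the alkene carbons C8 and C9. On the right-hand side of both stands an allene running from C4 through C5 to C7, and C8 with O1 has become an aldehyde. C9 is a stereocentre there, bearing the allene at C7 and the aldehyde carbon C8. The right-hand side has the bond C9-C7, which forms, and has lost O1-C4, which breaks. C8-O1 rises to a double bond, as does C4-C5, and C9-C8 drops to a single bond. C5-C7 is a triple bond on the left-hand side and a double bond on the right-hand side. The one group changed is the substituent on C9: the ethoxycarbonyl member has an ester group attached through its carbonyl carbon, and the acetoxy member has an ester group attached through its single-bonded oxygen. On both sides of both reactions this group sits directly on C9, one of the atoms whose bonds change.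

For both members the reaction energy is taken between the reactant and the product, each at its lowest located minimum, right-hand side less left-hand side; the four numbers rest on the structures optimised at B3LYP-D3(BJ)/def2-SVP, on which the harmonic frequencies are computed at the same level; a difference of 1.0 kcal/mol or less is too close to call; above that, the lower reaction energy is the more negative or less positive one; what is compared throughout is the reaction energy at B3LYP-D3(BJ)/def2-SVP in the gas phase; free energy is meant at 298.15 K, with each molecule as an ideal gas at 1 atm.

The reaction energies in electronic energy are -15.9 kcal/mol (the ethoxycarbonyl member) and -25.3 kcal/mol (the acetoxy member); the two differ by 9.4 kcal/mol, with the acetoxy member the lower.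

Taken in free energy, the reaction energy is -18.2 kcal/mol in the ethoxycarbonyl member's case and -25.9 kcal/mol in the acetoxy member's; the acetoxy member's reaction energy is the lower of the two, by 7.7 kcal/mol.

The difference, the acetoxy member's reaction energy less the ethoxycarbonyl member's, is what a formal exchange would cost or give: the acetoxy member's reaction forwards together with the ethoxycarbonyl member's backwards.

The step from electronic energy to free energy changes the reaction energy of the ethoxycarbonyl member by -2.3 kcal/mol and that of the acetoxy member by -0.6 kcal/mol: the difference goes from -9.4 kcal/mol to -7.7 kcal/mol, a change of 1.7 kcal/mol.

From 54 reactions of this class 79 pairs were formed and counted: this change of the kind of energy shifts a reaction energy by 1.2 kcal/mol and the difference within a pair by 0.9 kcal/mol, median sizes; in eight pairs out of ten the difference changes by at most 1.5 kcal/mol; 69 pairs can be ranked in electronic energy, and in free energy the ranking is unchanged in 67, reversed in none and lost, as too close, in 2; this pair was itself counted.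

In the case of one more pair from this class, the difference in electronic energy serves as the estimate in free energy, to within 1.5 kcal/mol eight times out of ten; in 67 of the 69 ranked pairs the lower member stays the same; one reaction energy alone shifts by 1.2 kcal/mol in the median, more than the 0.9 kcal/mol of a difference but short of double; the accuracy of the harmonic treatment is not what these counts test.

Carried over unchanged, this pair's difference would be off by 1.7 kcal/mol, outside the 1.5 kcal/mol allowed; the ranking is the same both times: the acetoxy member lies lower in electronic energy and in free energy.

How often such an estimate holds was counted on some computed cases of the class; for further cases it may hold less often.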